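The groups on the reacting atoms can be read straight from the drawing: `C/[N:6]=[N+:3](\C)[N-:5]C(=O)C(F)(F)F.C[CH:2]=[CH2:8]>>C[N:6]1[N:3](C)[N:5](C(=O)C(F)(F)F)[CH2:8][C@@H:2]1C`. N6 carries a methyl group and is drawn double-bonded to N3. N3 carries a second methyl group and a formal positive charge. N5 carries a formal negative charge and the trifluoroacetyl group. On the alkene, C2 bears a methyl group and C8 is a methylene end. As drawn, from left to right, this step is a 1,3-dipolar cycloaddition of an azimine to an alkene. N6-C2 and N5-C8 are the new bonds, and they close a five-membered ring. N6-N3 drops to a single bond, and C2-C8 drops to a single bond.

The forecaster reasoned that the acyl group on N5 would lower the energy of the dipole's occupied orbitals. It reasoned that the weakly electron-rich alkene would offer no strong orbital interaction with that dipole. The forecaster expected N5 to give up part of its amide-like stabilisation on pyramidalizing, and that loss would add to the cost. Against this, the forecaster judged the all-nitrogen dipole to be high in energy and easy to distort.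

For the overall energy, the forecaster reasoned that two pi bonds would be traded for two sigma bonds. It judged the azimine to be unstable, with weak nitrogen-nitrogen bonding. It expected the lost acyl stabilisation and the lone pair repulsions among three adjacent nitrogens to temper the gain.

The level is ωB97M-V/def2-TZVP//B3LYP-D3(BJ)/def2-SVP in the gas phase and the energies are given in electronic energy, unless something else is named; a barrier is counted from the separated molecules. The saddle point stands at a barrier of 10.8 kcal/mol in electronic energy above the separated molecules at ωB97M-V/def2-TZVP//B3LYP-D3(BJ)/def2-SVP in the gas phase. The blind forecast of 19.0 kcal/mol for the barrier in electronic energy above the separated molecules at ωB97M-V/def2-TZVP//B3LYP-D3(BJ)/def2-SVP in the gas phase lies 8.2 kcal/mol over the calculated value.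

The same saddle point can be quoted in other kinds of energy. Zero-point energy comes first, with a barrier of 12.4 kcal/mol in electronic energy with zero-point energy above the separated molecules at ωB97M-V/def2-TZVP//B3LYP-D3(BJ)/def2-SVP in the gas phase. Enthalpy comes next, with a barrier of 11.6 kcal/mol in enthalpy above the separated molecules at ωB97M-V/def2-TZVP//B3LYP-D3(BJ)/def2-SVP in the gas phase. The step to free energy gives a barrier of 26.1 kcal/mol in free energy (harmonic, 1 atm) above the separated molecules at ωB97M-V/def2-TZVP//B3LYP-D3(BJ)/def2-SVP in the gas phase. Treating the low modes after Grimme gives a barrier of 26.1 kcal/mol in free energy (low modes after Grimme, 1 atm) above the separated molecules at ωB97M-V/def2-TZVP//B3LYP-D3(BJ)/def2-SVP in the gas phase.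

The standard state of a free energy fixes the reference concentration of each species, and for a dissolved species that reference is a molar concentration in place of a gas pressure. The molar standard state gives a barrier of 24.2 kcal/mol in free energy (harmonic, 1 M) above the separated molecules at ωB97M-V/def2-TZVP//B3LYP-D3(BJ)/def2-SVP in the gas phase. With the low modes after Grimme, that standard state gives a barrier of 24.2 kcal/mol in free energy (low modes after Grimme, 1 M) above the separated molecules at ωB97M-V/def2-TZVP//B3LYP-D3(BJ)/def2-SVP in the gas phase.

The step ends with a reaction energy of -36.3 kcal/mol in electronic energy between the minima at the two ends of the path at B3LYP-D3(BJ)/def2-SVP in the gas phase. It also has a reaction energy of -40.5 kcal/mol in electronic energy between the minima at the two ends of the path at ωB97M-V/def2-TZVP//B3LYP-D3(BJ)/def2-SVP in the gas phase. The calculation adds a reaction energy of -45.6 kcal/mol in electronic energy between the separate, relaxed molecules of the two sides at ωB97M-V/def2-TZVP//B3LYP-D3(BJ)/def2-SVP in the gas phase. The blind forecast of -38.0 kcal/mol for the reaction energy in electronic energy between the separate, relaxed molecules of the two sides at ωB97M-V/def2-TZVP//B3LYP-D3(BJ)/def2-SVP in the gas phase lies 7.6 kcal/mol over the calculated value.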